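The same two molecules can meet in two ways, and both ways make the same bonds. On one side stands the dipole `[CH2:8]=[NH+:7][CH2-:2]`, a chain of three atoms with a methylene end at C8, N7 in the middle and a methylene end at C2. On the other side stands the alkene `C[C:5](C)=[CH:4]C(F)(F)F`, with two methyl groups on C5 and a trifluoromethyl group and a hydrogen on C4. The reaction as drawn is `[CH2:8]=[NH+:7][CH2-:2].C[C:5](C)=[CH:4]C(F)(F)F>>C[C:5]1(C)[CH2:8][NH:7][CH2:2][C@@H:4]1C(F)(F)F`.

Two bonds form, C8-C5 and C2-C4, and these close a ring of five atoms: C5, C8, N7, C2 and C4. C5-C4 drops to a single bond. C8-N7 drops to a single bond as well. The drawn charges on N7 and C2 are gone in the product `C[C:5]1(C)[CH2:8][NH:7][CH2:2][C@@H:4]1C(F)(F)F`, where N7 is a neutral ring nitrogen carrying a hydrogen, C5 has four carbon neighbours and C4 keeps the trifluoromethyl group.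

The two paths share all of this, down to the product as drawn. They go by two names, endo and exo, and at both transition states the reacting atoms form a ring of five atoms. Before asking about the bonds, a word on the yardstick: the bond orders are of Wiberg's kind, in the IAO basis and the charges are IAO charges, at B3LYP-D3(BJ)/def2-SVP.

The two ends of the dipole are drawn differently from each other, and the same goes for the two ends of the alkene. Does one new bond run ahead of the other at the endo transition state? At the endo transition state, C8-C5 and C2-C4 are about equally far along. The same question goes to the exo path, with the same pairs of atoms. C8-C5 and C2-C4 are about equally far along at the exo transition state.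

How much of the journey from the starting molecules has each path covered by then? The transition state is early in both paths. A chemist comparing the two structures also looks at the charges on the four reacting carbons and at the share of the bond change already made. The two paths are about the same in the mean share of their change in bond order that the two forming bonds have made, the charge on C8, the charge on C2, the charge on C5, the charge on C4 and the synchronicity, all at the transition state.

Now for the energy of these two structures. Unless something else is named, an energy here is an electronic energy at ωB97M-V/def2-TZVP on geometries from B3LYP-D3(BJ)/def2-SVP in the gas phase, and a barrier is counted from the separated molecules. How high is each barrier? The barrier in electronic energy above the separated molecules at ωB97M-V/def2-TZVP//B3LYP-D3(BJ)/def2-SVP in the gas phase on the endo path, -2.2 kcal/mol, and that on the exo path, -1.7 kcal/mol, are about the same. Is there a gap between the two worth writing down? The barrier in electronic energy above the separated molecules at ωB97M-V/def2-TZVP//B3LYP-D3(BJ)/def2-SVP in the gas phase of the exo path and that of the endo path lie 0.5 kcal/mol apart, which counts as about the same. Anyone hoping to pick one path from these numbers reads the next line with care: the endo path and the exo path lie too close to name a winner.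

What about the finished ring, measured against the starting pair? The reaction energy in electronic energy between the separate, relaxed molecules of the two sides at ωB97M-V/def2-TZVP//B3LYP-D3(BJ)/def2-SVP in the gas phase on the endo path, -73.4 kcal/mol, and that on the exo path, -72.9 kcal/mol, are about the same. A reader may also want the barriers at the level used for the geometries. The barrier in electronic energy above the separated molecules at B3LYP-D3(BJ)/def2-SVP in the gas phase on the endo path, -5.7 kcal/mol, and that on the exo path, -4.9 kcal/mol, are about the same.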